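`[OH+]=C([CH:5]=[CH2:2])[C:3](C(F)(F)F)=[CH2:9]`

Start with the bonds you have to deal with. C2-C9 is the new bond, and it joins the two methylene ends of the cation `[OH+]=C([CH:5]=[CH2:2])[C:3](C(F)(F)F)=[CH2:9]`. C2-C5 drops to a single bond. C3-C9 drops to a single bond as well. So does the carbon-oxygen bond, while the bond from the oxygen-bearing carbon to C3 rises to a double bond. What do you have once those changes are made? Read the product as drawn, `OC1=[C:3](C(F)(F)F)[CH2:9][CH2:2][CH+:5]1`: it contains a five-membered ring, with a hydroxyl group on one ring carbon and the trifluoromethyl group on the next. The formal positive charge stands on oxygen in the reactant and on C5 in the product.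

The saddle point between these two structures and the minima on both sides were optimised at B3LYP-D3(BJ)/def2-SVP. Every other level you meet in this case is a single point on those geometries. So what is open? How high does the saddle point stand above the reactant? How far does that number depend on the level you pick? And how do the two ends of the step stand in energy at each level?

Barriers are counted from the reactant at its lowest located minimum; unless something else is named they are given in electronic energy, in the gas phase, at B3LYP-D3(BJ)/def2-SVP.

What does a single point do to the barrier? Take the shifts first, with the level of the geometries as your reference. In the calculation, set against B3LYP-D3(BJ)/def2-SVP, M06-2X/6-31G(d)//B3LYP-D3(BJ)/def2-SVP moves the barrier, counted from the reactant at its lowest located minimum, by 0.4 kcal/mol, which counts as about the same, both in electronic energy in the gas phase. And the next level? Here the computed result is that set against B3LYP-D3(BJ)/def2-SVP, PBE0-D3(BJ)/def2-SVP//B3LYP-D3(BJ)/def2-SVP lowers the barrier, counted from the reactant at its lowest located minimum, by 2.8 kcal/mol, both in electronic energy in the gas phase.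

Now you can ask for the heights themselves. How high does the saddle point stand at each level? As computed, with the saddle point and the minima on both sides kept as optimised at B3LYP-D3(BJ)/def2-SVP, the barrier in electronic energy above the reactant at its lowest located minimum in the gas phase comes to 21.1 kcal/mol at B3LYP-D3(BJ)/def2-SVP, 21.6 kcal/mol at M06-2X/6-31G(d), 18.3 kcal/mol at PBE0-D3(BJ)/def2-SVP and 20.1 kcal/mol at ωB97X-D/def2-TZVP.

That leaves the two ends of the step, the open cation and the ring cation. How do they stand against each other? The calculation gives a reaction energy of -1.4 kcal/mol in electronic energy between the separate, relaxed molecules of the two sides at B3LYP-D3(BJ)/def2-SVP in the gas phase. Next comes a reaction energy of -0.8 kcal/mol in electronic energy between the separate, relaxed molecules of the two sides at M06-2X/6-31G(d)//B3LYP-D3(BJ)/def2-SVP in the gas phase. Then you have a reaction energy of -7.8 kcal/mol in electronic energy between the separate, relaxed molecules of the two sides at PBE0-D3(BJ)/def2-SVP//B3LYP-D3(BJ)/def2-SVP in the gas phase. And you close the step with a reaction energy of -4.5 kcal/mol in electronic energy between the separate, relaxed molecules of the two sides at ωB97X-D/def2-TZVP//B3LYP-D3(BJ)/def2-SVP in the gas phase.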